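I have this step, `C[C:6]#[N+:8][C-:7](C)[C:9](C)=[O:4]>>C[c:6]1[n:8][c:7](C)[c:9](C)[o:4]1`: which bonds change on the way from the open chain to the ring, and how high is the barrier?

Let us start with the bonds. One bond has to be made, C6-O4, and no bond has to be broken outright. Three others stay in place and change their order: C9-O4 drops to a single bond, C7-C9 rises to a double bond, and C6-N8 drops to a double bond.

Now read the reactant along its chain. C6 carries a methyl group and is tied by a triple bond to N8, which bears the formal positive charge. N8 is joined by a single bond to C7, which bears the formal negative charge and a methyl group. C7 is joined by a single bond to C9, which carries a methyl group and a double bond to O4. So the chain runs over five heavy atoms, with C6 at one end and O4 at the other, and the new bond joins those two ends.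

Next, count the electron pairs as arrows on the drawing. The lone pair on C7 moves in between C7 and C9, which gives the double bond there. One pair of the double bond between C9 and O4 moves onto O4. O4 gives a pair to C6, and that is the new C6-O4 bond. One pair of the triple bond between C6 and N8 moves onto N8, which cancels the positive charge there.

The product as drawn is a neutral five-membered ring with one oxygen and one nitrogen. Going round it from O4, one meets C6, N8, C7 and C9, and then O4 again. The three methyl groups stay on C6, C7 and C9.

Now for the height of the barrier to this ring closure.

Energies are electronic, at B3LYP-D3(BJ)/def2-SVP; the barrier is counted from the minimum at the reactant end of the path; each number in a solvent rests on single points at the gas-phase geometries and is set against the gas phase; 0.5 kcal/mol or less counts as about the same.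

The calculation finds a barrier of 2.1 kcal/mol in the gas phase for this ring closure.

In the conductor-like model acetonitrile raises the barrier by 1.5 kcal/mol and toluene raises it by 0.8 kcal/mol.

In SMD acetonitrile raises the barrier by 1.6 kcal/mol and toluene raises it by 1.1 kcal/mol.

The conductor-like model and SMD lie within 0.5 kcal/mol of each other in the barrier, for each solvent.

By charge is meant the IAO charge.

The labelled atoms as drawn are the chain carbons C6, C7 and C9, the nitrogen N8 and the oxygen O4; at them C6-O4 forms, C9-O4 drops to a single bond, C7-C9 rises to a double bond and C6-N8 drops to a double bond.

Signs aside, the labelled atoms bear about as much charge at the transition state as at the reactant end of the path.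

Take 100 steps computed alike whose labelled atoms bear about as much charge, signs aside, at the transition state: acetonitrile in the conductor-like model lowers the barrier in 46 of them, leaves it about the same in 36 and raises it in 18; this step is among the 18 with the higher barrier; in SMD acetonitrile raises this step's barrier.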